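Notes to self on the formyl shift `O=[CH:8][O:7]/[N:3]=[N:6]\O>>O=[CH:8]/[N+:3](=[N:6]/O)[O-:7]`. The forecaster's first thought on seeing the structures: this would be a shift of the formyl group between two neighbouring atoms, with the carbon bridging both on the way.

What the drawings say. In the reactant `O=[CH:8][O:7]/[N:3]=[N:6]\O` the formyl carbon C8 hangs on O7, and O7 is bonded to N3. In the product `O=[CH:8]/[N+:3]([O-:7])=[N:6]/O` the same carbon hangs on N3, which now carries a formal positive charge, while O7 carries a formal negative charge and stays attached to N3. C8-N3 forms and C8-O7 breaks. The reacting atoms C8, O7 and N3 make a ring of three atoms at the transition state.

Now the forecaster's chain of thought, kept short. The forecaster reasoned that giving up an ester-type carbon-oxygen bond for a carbon-nitrogen bond should cost energy. It reasoned that the charge separation drawn in the product would find poor compensation with no medium around it. The forecaster concluded that a costly shift through so small a ring should carry a high barrier. The forecaster inferred that the saddle point should look like the product. The new bond to nitrogen was expected to be fairly short by then, and the old bond to oxygen was expected to be clearly stretched.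

On to the calculation, geometry first. The endpoints give me the frame for both distances: the optimised structures have C8-O7 measuring 1.37 Å at the reactant end of the path and C8-N3 measuring 1.48 Å at the product end of the path. At the saddle point the carbon sits between its two partners, with C8-N3 measuring 1.71 Å at the transition state. For that distance, the forecast of 1.70 Å for C8-N3 was 0.01 Å too short, which counts as a hit. The other side of the ring has C8-O7 measuring 1.80 Å. The forecast of 1.85 Å for C8-O7 was 0.05 Å too long, which counts as a hit.

The motion at the saddle point is worth a line for later. The structure has a single imaginary frequency of 460i cm-1. Within that mode, C8-O7 makes up 68% of the stretching of the two forming and breaking bonds in the imaginary mode, and C8-N3 makes up 32% of the stretching of the two forming and breaking bonds in the imaginary mode. Also noted: the path runs in one stage.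

Next question: how far have the bonds come at the saddle point? A convention to fix beforehand: the bond orders are of Wiberg's kind, in the IAO basis and the charges are IAO charges, at B3LYP-D3(BJ)/def2-SVP. The ring bonds to carbon show a bond order of 0.50 for C8-N3 at the transition state and a bond order of 0.39 for C8-O7. Expressed as progress, C8-N3 has covered 56% of the way to its product bond order, and C8-O7 has covered 64% of the way to its product bond order. As a single figure, the two forming and breaking bonds have made 60% of their change in bond order on average. The two bonds that stay in place show a bond order of 1.11 for O7-N3 and a bond order of 1.67 for N3-N6. Regarding where the saddle point lies on the path, the blind forecast that the transition state would be late holds: the saddle point is late.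

Charges, each atom as a pair so I can compare when I reread. N3 carries a charge of 0.01 e on N3 at the reactant end of the path and a charge of 0.12 e on N3 at the transition state. O7 carries a charge of -0.31 e on O7 at the reactant end of the path and a charge of -0.43 e on O7 at the transition state. C8 carries a charge of 0.41 e on C8 at the reactant end of the path and a charge of 0.39 e on C8 at the transition state.

Energies come at the end. The convention for these notes: barriers are counted from the minimum at the reactant end of the path; unless something else is named they are given in electronic energy, in the gas phase, at ωB97M-V/def2-TZVP//B3LYP-D3(BJ)/def2-SVP. Between the two ends of the path the calculation finds a reaction energy in electronic energy between the minima at the two ends of the path at ωB97M-V/def2-TZVP//B3LYP-D3(BJ)/def2-SVP in the gas phase that comes to 13.7 kcal/mol. For the height of the saddle point I keep all three methods on the same geometries. One of them yields a barrier in electronic energy above the minimum at the reactant end of the path at B3LYP-D3(BJ)/def2-SVP in the gas phase that comes to 40.2 kcal/mol. Another yields a barrier in electronic energy above the minimum at the reactant end of the path at M06-2X/def2-TZVP//B3LYP-D3(BJ)/def2-SVP in the gas phase that comes to 42.0 kcal/mol. The reference method of these notes has a barrier in electronic energy above the minimum at the reactant end of the path at ωB97M-V/def2-TZVP//B3LYP-D3(BJ)/def2-SVP in the gas phase that comes to 40.9 kcal/mol. Against this number, the blind forecast of 38.0 kcal/mol for the barrier in electronic energy above the minimum at the reactant end of the path at ωB97M-V/def2-TZVP//B3LYP-D3(BJ)/def2-SVP in the gas phase was 2.9 kcal/mol too low.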